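The reactant `O=[C:9]1[CH2:3]/[C:6](=C\Cc2ccccc2)[O:8]1` contains a four-membered lactone ring. Its ring atoms are C9, C3, C6 and O8. C9 carries a carbonyl oxygen outside the ring and is bonded to the ring oxygen O8. C3 is a methylene group between C9 and C6. C6 is bonded to O8 and carries an exocyclic carbon-carbon double bond, whose outer carbon bears a benzyl group. The ring bonds C3-C6 and C9-O8 break. C3-C9 rises to a double bond, and O8-C6 rises to a double bond. C3 and C9 end up in `C=C=O`, while C6 and O8 end up in `O=C=CCc1ccccc1`. As drawn, from left to right, this step is a [2+2] cycloreversion of a 4-alkylidene beta-lactone to two ketenes.

From these structures one would read the step as the reverse of a ketene dimerization. The forward dimerization should release energy because two weak cumulated pi systems would be traded for two sigma bonds. The cleavage should therefore cost energy. Opening the ring should repay part of that cost, but a carbon-oxygen sigma bond and a carbon-carbon sigma bond would still be lost. The forecaster judged that the phenyl ring would play no direct electronic part. The forecaster pictured a twisted and partly zwitterionic saddle point. The barrier should therefore lie above the reaction energy.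

Energies are given in electronic energy at ωB97M-V/def2-TZVP//B3LYP-D3(BJ)/def2-SVP in the gas phase, unless something else is named, and a barrier is counted from the reactant at its lowest located minimum. For the saddle point of this cleavage, the calculation finds a barrier of 50.7 kcal/mol in electronic energy above the reactant at its lowest located minimum at ωB97M-V/def2-TZVP//B3LYP-D3(BJ)/def2-SVP in the gas phase. The blind forecast of 49.0 kcal/mol for the barrier in electronic energy above the reactant at its lowest located minimum at ωB97M-V/def2-TZVP//B3LYP-D3(BJ)/def2-SVP in the gas phase came out 1.7 kcal/mol too low, which counts as a hit. The two separated ketenes come out with a reaction energy of 30.1 kcal/mol in electronic energy between the separate, relaxed molecules of the two sides at ωB97M-V/def2-TZVP//B3LYP-D3(BJ)/def2-SVP in the gas phase. The blind forecast of 24.0 kcal/mol for the reaction energy in electronic energy between the separate, relaxed molecules of the two sides at ωB97M-V/def2-TZVP//B3LYP-D3(BJ)/def2-SVP in the gas phase came out 6.1 kcal/mol too low.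

The count can also start at the minimum reached by following the path back from the saddle point, which gives a barrier of 50.7 kcal/mol in electronic energy above the minimum at the reactant end of the path at ωB97M-V/def2-TZVP//B3LYP-D3(BJ)/def2-SVP in the gas phase. Turning to the level of theory, keeping the structures of the saddle point and of the minima on both sides as B3LYP-D3(BJ)/def2-SVP gave them, the barrier in electronic energy above the reactant at its lowest located minimum in the gas phase is 48.9 kcal/mol at B3LYP-D3(BJ)/def2-SVP, 45.1 kcal/mol at B3LYP-D3(BJ)/def2-TZVP, 50.7 kcal/mol at M06-2X/def2-TZVP and 50.7 kcal/mol at ωB97M-V/def2-TZVP. Taken one at a time, in electronic energy in the gas phase, the change from B3LYP-D3(BJ)/def2-SVP to B3LYP-D3(BJ)/def2-TZVP//B3LYP-D3(BJ)/def2-SVP lowers the barrier, counted from the reactant at its lowest located minimum, by 3.8 kcal/mol. In the second comparison, in electronic energy in the gas phase, the change from B3LYP-D3(BJ)/def2-SVP to M06-2X/def2-TZVP//B3LYP-D3(BJ)/def2-SVP raises the barrier, counted from the reactant at its lowest located minimum, by 1.8 kcal/mol.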